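`CN(C)/[CH:1]=[CH:4]/[CH:7]=[CH2:5].O=C[CH:3]=[CH2:2]`

The bonds change within a ring of six atoms: C1, C4, C7 and C5 of the diene `CN(C)/[CH:1]=[CH:4]/[CH:7]=[CH2:5]`, and C2 and C3 of its partner `O=C[CH:3]=[CH2:2]`. C5-C2 forms and C1-C3 forms, which gives the cyclohexene `CN(C)[C@@H:1]1[CH:4]=[CH:7][CH2:5][CH2:2][C@H:3]1C=O`. Within the ring C7-C4 rises to a double bond. C5-C7, C4-C1 and C2-C3 each drop to a single bond. C1 carries the dimethylamino group and C3 the aldehyde group, and the two stand on neighbouring ring carbons of the product. The saddle point that was located is the exo one, with the diene s-cis.

How high is the barrier of this single saddle point? The question has several correct answers, and two things are open: which kind of energy is quoted, and from where is the climb counted? A convention is needed at the outset: the level is ωB97M-V/def2-TZVP//B3LYP-D3(BJ)/def2-SVP in the gas phase and the energies are given in electronic energy, unless something else is named; a barrier is counted from the separated molecules.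

On that convention the calculation gives an 11.5 kcal/mol barrier in electronic energy above the separated molecules at ωB97M-V/def2-TZVP//B3LYP-D3(BJ)/def2-SVP in the gas phase. With the vibrations of the nuclei included, the same saddle point has a 13.9 kcal/mol barrier in electronic energy with zero-point energy above the separated molecules at ωB97M-V/def2-TZVP//B3LYP-D3(BJ)/def2-SVP in the gas phase. The thermal terms then lead to a 13.0 kcal/mol barrier in enthalpy above the separated molecules at ωB97M-V/def2-TZVP//B3LYP-D3(BJ)/def2-SVP in the gas phase.

What comes next is the quantity that enters the rate constant in transition state theory. The free energy of activation is the free energy of the transition state minus that of the chosen starting point. Its harmonic form is a 26.7 kcal/mol barrier in free energy (harmonic, 1 atm) above the separated molecules at ωB97M-V/def2-TZVP//B3LYP-D3(BJ)/def2-SVP in the gas phase. How does the value respond to the handling of the softest vibrations? With that treatment changed, the computed value is a 27.3 kcal/mol barrier in free energy (low modes after Grimme, 1 atm) above the separated molecules at ωB97M-V/def2-TZVP//B3LYP-D3(BJ)/def2-SVP in the gas phase. The standard state is a further setting, and the change of it yields a 25.4 kcal/mol barrier in free energy (low modes after Grimme, 1 M) above the separated molecules at ωB97M-V/def2-TZVP//B3LYP-D3(BJ)/def2-SVP in the gas phase.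

There remains the starting point of the count. From where else can the climb be reckoned, once the two molecules have met on the way to the saddle point? For that second zero the optimised structures give an 11.5 kcal/mol barrier in electronic energy above the complex of the two partners at ωB97M-V/def2-TZVP//B3LYP-D3(BJ)/def2-SVP in the gas phase. The same zero also yields a 14.3 kcal/mol barrier in free energy (low modes after Grimme, 1 atm) above the complex of the two partners at ωB97M-V/def2-TZVP//B3LYP-D3(BJ)/def2-SVP in the gas phase. At the level of the geometries, counted from the complex of the two partners the barrier in electronic energy at B3LYP-D3(BJ)/def2-SVP in the gas phase is 3.6 kcal/mol higher than counted from the separated molecules. The depth of the complex is no sharp number here: in a double-zeta basis close partners borrow each other's basis functions, and that lowers both the complex and the transition state by a few kcal/mol against the separated molecules.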